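The question: for the step `[CH2:9]=[NH+:7][CH2-:5].OC[C:4]#[CH:1]>>OC[C:4]1=[CH:1][CH2:9][NH:7][CH2:5]1`, how high is the barrier, how long are the two forming bonds at the transition state, and where on the path does that transition state lie? The forecaster thought the unsubstituted dipole exceptionally reactive. It reasoned that the frontier orbital of the dipole would lie high and that the alkyne would accept readily.

The step drawn here, read from left to right, is a 1,3-dipolar cycloaddition of an azomethine ylide to an alkyne.

Partner A is `[CH2:9]=[NH+:7][CH2-:5]`, which bears C5, N7 and C9, and partner B is `[CH:1]#[C:4]CO`, which bears C1 and C4. Read off the drawing, the hydroxymethyl group stands on C4, and C1 is the unsubstituted end of the triple bond. Two bonds form, C9-C1 and C5-C4, and the product is a ring of five atoms: C1, C4, C5, N7 and C9. C1-C4, a triple bond in partner B, is a double bond in that ring, and C9-N7, drawn as a double bond in partner A, becomes a single bond.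

The forecaster inferred an easy climb to the transition state from the reactivity of the dipole. It mistakenly assumed a free lone pair on the nitrogen, which in the ylide is iminium-like and has none, and reasoned that a contact between such a lone pair and the hydroxyl group would lower the complex slightly and would add a little to the barrier counted from it. The forecaster expected the hydroxymethyl group to make C4 the less accessible and slightly less electrophilic end. It concluded that C9-C1 should be somewhat shorter than C5-C4 at the transition state, with both bonds still long. The forecaster argued that a strongly exothermic ring closure with so reactive a dipole should place the transition state early. It pictured the alkyne still close to linear at that point.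

The saddle point on this path has a single imaginary frequency of 248i cm-1, and the path has a single stage. The optimised structure there has C9-C1 at 2.52 Å at the transition state. The forecast of 2.28 Å for C9-C1 proved 0.24 Å too short. For the other new bond the geometry shows C5-C4 at 2.54 Å. The forecast of 2.42 Å for C5-C4 proved 0.12 Å too short, which counts as a hit. The finished ring carries C9-C1 at 1.51 Å at the product end of the path and C5-C4 at 1.52 Å.

Turning from lengths to bonding, charges are IAO charges and bond orders are Wiberg bond orders in the IAO basis, at B3LYP-D3(BJ)/def2-SVP. How far have the new bonds come at the saddle point? Here the structure has a bond order of 0.20 for C9-C1 at the transition state and a bond order of 0.18 for C5-C4. C9-C1 has covered 17% of the way to its product bond order, and C5-C4 has covered 15% of the way to its product bond order. The two forming bonds have made 16% of their change in bond order on average. The blind forecast that the transition state would be early holds: the saddle point is early. Along the path C9-C1 and C5-C4 change together, and the saddle point has a synchronicity of 0.96 at the transition state. Among the bonds present in the partners, the transition state shows a bond order of 2.66 for C1-C4 at the transition state, a bond order of 1.37 for C9-N7 and a bond order of 1.36 for N7-C5.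

What passes between the partners? Partner A has given up 0.13 e of charge at the transition state, and partner B has taken up 0.13 e of charge at the transition state. The orbital gaps come next: the gap from the HOMO of partner B to the LUMO of partner A at B3LYP-D3(BJ)/def2-SVP, 7.5 eV, is larger than the gap from the HOMO of partner A to the LUMO of partner B at B3LYP-D3(BJ)/def2-SVP, 4.8 eV.

Now the energies: unless the sentence names something else, read every energy as electronic energy at ωB97M-V/def2-TZVP on geometries from B3LYP-D3(BJ)/def2-SVP in the gas phase and every barrier as measured from the complex of the two partners. Bending the partners into their transition-state shapes costs energy, and the electronic distortion energy of partner A at B3LYP-D3(BJ)/def2-SVP in the gas phase, 3.8 kcal/mol, and that of partner B, 4.7 kcal/mol, are about the same. Against that stands an electronic interaction energy of -11.1 kcal/mol between the two distorted partners at the transition state at B3LYP-D3(BJ)/def2-SVP in the gas phase. Closing the ring brings a reaction energy of -84.9 kcal/mol at ωB97M-V/def2-TZVP//B3LYP-D3(BJ)/def2-SVP in the gas phase, in electronic energy, between the minima at the two ends of the path. The step itself has a 2.6 kcal/mol barrier at ωB97M-V/def2-TZVP//B3LYP-D3(BJ)/def2-SVP in the gas phase, in electronic energy, above the complex of the two partners. The blind forecast of 8.0 kcal/mol for the barrier in electronic energy above the complex of the two partners at ωB97M-V/def2-TZVP//B3LYP-D3(BJ)/def2-SVP in the gas phase proved 5.4 kcal/mol too high.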